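`O=[C-:3]/[CH:1]=[CH:8]\[N+:2](=[CH2:6])[CH3:9]>>O=[C:3](/[CH:1]=[CH:8]\[N:2]=[CH2:6])[CH3:9]`

Two bonds change hands in this drawing: C9-C3 forms and C9-N2 breaks. The starting material is an open chain with an acyl carbon carrying a formal negative charge, a cis carbon-carbon double bond, and an iminium nitrogen bearing a methyl and a methylene group. The methyl group leaves nitrogen and lands on the acyl carbon, giving a methyl ketone and a neutral imine.

In the order reactant end of the path, transition state, product end, the bonds that change have these Wiberg orders (IAO basis, at B3LYP-D3(BJ)/def2-SVP): C9-C3 0.00, 0.23, 0.99; C9-N2 0.97, 0.41, 0.00; C3-C1 1.64, 1.45, 1.06; C6-N2 1.38, 1.62, 1.97; C8-C1 1.10, 1.28, 1.76.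

C9 is the methyl carbon, N2 the iminium nitrogen it starts on, and C3 the carbonyl carbon it ends on. For this pair of bonds, of the bonds that form or break, C9-N2, which breaks, has come furthest at the transition state, 58% of its change in bond order, and C9-C3, which forms, least, 23%.

In the mode that belongs to the single imaginary frequency of 523i cm-1 at the transition state, C9-C3 has the largest share of the stretching of the two forming and breaking bonds: 58%.

The IAO charges on the labelled atoms, at B3LYP-D3(BJ)/def2-SVP, in e, again at the reactant end of the path, the transition state and the product end: C3 0.39, 0.40, 0.36; C9 -0.28, -0.47, -0.44; N2 0.05, -0.05, -0.20; C8 -0.18, -0.02, -0.01; C1 -0.35, -0.32, -0.24; C6 -0.37, -0.24, -0.08.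

C9, the travelling methyl carbon, keeps its three hydrogens throughout, and among the labelled atoms C9 has become more negative by 0.19 e on the way to the transition state, more than any other. C8 is the alkene carbon attached directly to N2, next to C1 in the chain; the largest shift toward positive charge among the labelled atoms on the way to the transition state is C8's: 0.16 e.

Added up over the changing bonds that end at one atom, the Wiberg orders at the reactant end of the path, at the transition state and at the product end come to: C9 (C9-C3 and C9-N2): 0.97, 0.64, 0.99, lowest at the transition state.

For the methyl group to cross from N2 to C3, the computed path shows a barrier in electronic energy above the minimum at the reactant end of the path at ωB97M-V/def2-TZVP//B3LYP-D3(BJ)/def2-SVP in the gas phase that comes to 41.6 kcal/mol.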